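The forecaster was given the structures, the bonds that change, the level and the medium, and it saw no number of the calculation. The reaction as drawn is `CC(=O)[C:7]#[N+:8][N-:3]C.CCO[C:6]#[CH:1]>>CCO[c:6]1[n:3](C)[n:8][c:7](C(C)=O)[cH:1]1`. The step drawn here, read from left to right, is a 1,3-dipolar cycloaddition of a nitrile imine to an alkyne. Partner A is `C[N-:3][N+:8]#[C:7]C(C)=O`, which bears N3, C7 and N8, and partner B is `[CH:1]#[C:6]OCC`, which bears C1 and C6. In partner A the chain runs from C7 through N8 to N3. C7 carries the acetyl group, N3 carries a methyl group and a formal negative charge, and N8 carries a formal positive charge. In partner B, C6 carries the ethoxy group and C1 carries a hydrogen. The two bonds that form are C7-C1 and N3-C6. In the product, N3, N8, C7, C1 and C6 make up a five-membered ring. The carbon-carbon triple bond of partner B and the carbon-nitrogen triple bond of partner A are both gone from the drawn ring.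

The forecaster reasoned that the acetyl group should make C7 the most electrophilic terminus. It judged that the methyl group should make N3 a moderate nucleophile. On the alkyne, the ethoxy group was expected to push electron density onto C1, and C6 was expected to be the electrophilic end. The forecaster concluded that the attack of C1 on C7 should be the dominant interaction. It expected a considerably shorter C7-C1 distance than N3-C6 distance at the transition state. The forecaster expected the well-matched substituents to give a small frontier orbital gap, and it reasoned that such a gap should bring the barrier down. The forecaster assumed a large release of energy on building the ring, and it inferred that the transition state should come early on the path. Both forming bonds would then be long compared with their final lengths.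

How long are the two forming bonds at the saddle point? The optimised structure places C7-C1 at 2.28 Å at the transition state. The forecast of 2.18 Å for C7-C1 proved 0.10 Å too short, which counts as a hit. The closed ring carries C7-C1 at 1.42 Å at the product end of the path. On the nitrogen side, the saddle point has N3-C6 at 3.40 Å at the transition state. The forecast of 2.55 Å for N3-C6 proved 0.85 Å too short. The closed ring carries N3-C6 at 1.37 Å at the product end of the path.

Energies are the next question. For these, here the level is ωB97M-V/def2-TZVP//B3LYP-D3(BJ)/def2-SVP in the gas phase, energies are told in electronic energy and a barrier is measured from the separated molecules, save where something else is named. Across the whole step, the calculation has a -124.8 kcal/mol reaction energy in electronic energy between the separate, relaxed molecules of the two sides at ωB97M-V/def2-TZVP//B3LYP-D3(BJ)/def2-SVP in the gas phase. A second functional supplies a barrier of 2.4 kcal/mol in electronic energy above the separated molecules at ωB97X-D/6-311+G(d,p)//B3LYP-D3(BJ)/def2-SVP in the gas phase. The climb from the two molecules comes out as a barrier of 2.9 kcal/mol in electronic energy above the separated molecules at ωB97M-V/def2-TZVP//B3LYP-D3(BJ)/def2-SVP in the gas phase. The blind forecast of 9.5 kcal/mol for the barrier in electronic energy above the separated molecules at ωB97M-V/def2-TZVP//B3LYP-D3(BJ)/def2-SVP in the gas phase proved 6.6 kcal/mol too high.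

What does it cost each molecule to reach the saddle point? The electronic distortion energy of partner A at B3LYP-D3(BJ)/def2-SVP in the gas phase, 8.2 kcal/mol, is larger than that of partner B, 1.4 kcal/mol. Against these costs stands an electronic interaction energy of -13.8 kcal/mol between the two distorted partners at the transition state at B3LYP-D3(BJ)/def2-SVP in the gas phase.

Charge and bonding come next, and the bond orders are of Wiberg's kind, in the IAO basis and the charges are IAO charges, at B3LYP-D3(BJ)/def2-SVP. Electrons pass from one molecule to the other: partner A has taken up 0.09 e of charge at the transition state, and partner B has given up 0.09 e of charge at the transition state. The saddle point shows a C7-C1 bond order of 0.19 at the transition state and an N3-C6 bond order of 0.03. The bonds of the original skeletons stand at an N8-N3 bond order of 1.51, a C7-N8 bond order of 2.00 and a C1-C6 bond order of 2.56. The motion that crosses the saddle point belongs to a single imaginary frequency of 232i cm-1. Within that motion, C7-C1 makes up 94% of the stretching of the two forming bonds in the imaginary mode, and N3-C6 makes up 6% of the stretching of the two forming bonds in the imaginary mode. The path runs in two stages through a single transition state, with no minimum between them. Along the path C7-C1 changes before N3-C6, and the calculation assigns a synchronicity of 0.31 at the transition state.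

How far have the bonds come at the saddle point? C7-C1 has made 14% of its change in bond order at the transition state, and N3-C6 has made 3% of its change in bond order. The two forming bonds have made 8% of their change in bond order on average. The blind forecast that the transition state would be early holds: the saddle point is early.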